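Exam question: for the step `O=C(C(F)(F)F)[C:6]#[N+:1][S-:7].FC(F)(F)Oc1ccc([C:8]#[N:3])cc1>>O=C(C(F)(F)F)[c:6]1[n:1][s:7][c:8](-c2ccc(OC(F)(F)F)cc2)[n:3]1`, how high is the barrier at each level of theory applied to one set of optimised structures, and what is the shift against the level of the geometry?

C6 carries a carbonyl group, and the carbonyl carbon bears a trifluoromethyl group. C6 is triply bonded to N1, which has a formal positive charge, and N1 is bonded to S7, which has a formal negative charge. In the other reactant, C8 is triply bonded to N3 and carries a benzene ring, and the para position of that ring bears a trifluoromethoxy group. Two bonds form, C6-N3 and S7-C8. The product has a five-membered ring containing one sulfur and two nitrogen atoms, with the carbonyl group on C6 and the benzene ring on C8. As drawn, from left to right, this step is a 1,3-dipolar cycloaddition of a nitrile sulfide to a nitrile.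

The saddle point and the minima on both sides were optimised at B3LYP-D3(BJ)/def2-SVP, and every other level here is a single point on those geometries. How high is the barrier at that level, what is the energy of the whole step, and what does each further level make of the same structures? Barriers are counted from the separated molecules; unless something else is named they are given in electronic energy, in the gas phase, at B3LYP-D3(BJ)/def2-SVP.

For the geometry's own level the calculation finds a barrier in electronic energy above the separated molecules at B3LYP-D3(BJ)/def2-SVP in the gas phase that comes to 3.7 kcal/mol. The step as a whole comes with a -55.1 kcal/mol reaction energy in electronic energy between the separate, relaxed molecules of the two sides at B3LYP-D3(BJ)/def2-SVP in the gas phase.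

What does the dispersion term contribute, with the basis set unchanged? At B3LYP-D3(BJ)/def2-SVP, in electronic energy, the D3(BJ) dispersion term lowers the barrier, counted from the separated molecules, by 6.7 kcal/mol. Taken off, it leaves the saddle point with a barrier in electronic energy above the separated molecules at B3LYP/def2-SVP//B3LYP-D3(BJ)/def2-SVP in the gas phase that comes to 10.4 kcal/mol. Beside it stands a -47.7 kcal/mol reaction energy in electronic energy between the separate, relaxed molecules of the two sides at B3LYP/def2-SVP//B3LYP-D3(BJ)/def2-SVP in the gas phase.

The next question concerns a second basis set, again with the dispersion term off. Here the saddle point has a barrier in electronic energy above the separated molecules at B3LYP/6-31G(d)//B3LYP-D3(BJ)/def2-SVP in the gas phase that comes to 10.4 kcal/mol. The whole step comes out with a -47.4 kcal/mol reaction energy in electronic energy between the separate, relaxed molecules of the two sides at B3LYP/6-31G(d)//B3LYP-D3(BJ)/def2-SVP in the gas phase. In electronic energy in the gas phase, the change from B3LYP-D3(BJ)/def2-SVP to B3LYP/6-31G(d)//B3LYP-D3(BJ)/def2-SVP raises the barrier, counted from the separated molecules, by 6.7 kcal/mol.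

What of a third basis set with the dispersion term in place? The saddle point now has a barrier in electronic energy above the separated molecules at B3LYP-D3(BJ)/def2-TZVP//B3LYP-D3(BJ)/def2-SVP in the gas phase that comes to 7.1 kcal/mol. The whole step carries a -51.6 kcal/mol reaction energy in electronic energy between the separate, relaxed molecules of the two sides at B3LYP-D3(BJ)/def2-TZVP//B3LYP-D3(BJ)/def2-SVP in the gas phase. In electronic energy in the gas phase, the change from B3LYP-D3(BJ)/def2-SVP to B3LYP-D3(BJ)/def2-TZVP//B3LYP-D3(BJ)/def2-SVP raises the barrier, counted from the separated molecules, by 3.4 kcal/mol.

Two further functionals remain, each with its own basis set. How do they place this saddle point? The first of them gives a barrier in electronic energy above the separated molecules at M06-2X/6-31G(d)//B3LYP-D3(BJ)/def2-SVP in the gas phase that comes to 6.7 kcal/mol. Its counterpart for the whole step is a -59.6 kcal/mol reaction energy in electronic energy between the separate, relaxed molecules of the two sides at M06-2X/6-31G(d)//B3LYP-D3(BJ)/def2-SVP in the gas phase. In electronic energy in the gas phase, the change from B3LYP-D3(BJ)/def2-SVP to M06-2X/6-31G(d)//B3LYP-D3(BJ)/def2-SVP raises the barrier, counted from the separated molecules, by 3.0 kcal/mol. The remaining level has a barrier in electronic energy above the separated molecules at ωB97X-D/def2-SVP//B3LYP-D3(BJ)/def2-SVP in the gas phase that comes to 6.8 kcal/mol. Over the whole step it has a -62.4 kcal/mol reaction energy in electronic energy between the separate, relaxed molecules of the two sides at ωB97X-D/def2-SVP//B3LYP-D3(BJ)/def2-SVP in the gas phase. In electronic energy in the gas phase, the change from B3LYP-D3(BJ)/def2-SVP to ωB97X-D/def2-SVP//B3LYP-D3(BJ)/def2-SVP raises the barrier, counted from the separated molecules, by 3.1 kcal/mol. Outside that comparison, for steps much like this one the more reliable ωB97M-V/def2-TZVP puts the reaction energy about 10 kcal/mol lower than B3LYP-D3(BJ)/def2-TZVP does, which would make it about -62 kcal/mol for this step.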